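Start with what sits on the reacting atoms, reading the drawing from left to right: `[CH:8]#[N+:1][S-:3].C[C:5]#[CH:2]>>C[c:5]1[s:3][n:1][cH:8][cH:2]1`. As drawn, from left to right, this step is a 1,3-dipolar cycloaddition of a nitrile sulfide to an alkyne.

What do you have on the left? In `[CH:8]#[N+:1][S-:3]` you see a chain of three heavy atoms. C8 carries one hydrogen and a triple bond to N1, N1 carries the formal positive charge, and S3, at the other end, carries the formal negative charge and no further group. Now the partner, propyne, `C[C:5]#[CH:2]`. Its triple bond joins C2 and C5. What sits on those two carbons? C5 carries the methyl group, and C2 carries one hydrogen. Each molecule therefore has two different ends, and you need to see which end meets which.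

Which atoms are joined? The labels tell you: C8 meets C2, and S3 meets C5. The hydrogen-bearing carbon of the nitrile sulfide goes to the hydrogen-bearing carbon of propyne, and the sulfur goes to the carbon with the methyl group. C8-C2 is a new bond, and S3-C5 is a new bond. Two bonds form, and none breaks. What becomes of the two triple bonds? C8-N1 drops to a double bond, and C2-C5 drops to a double bond. The link between N1 and S3 is present from the start and stays.

The product, `C[c:5]1[s:3][n:1][cH:8][cH:2]1`, is a five-membered ring with sulfur and nitrogen bonded to each other and no formal charge. C5 now bears the methyl group and S3, while C8 and C2 each bear their hydrogen and are bonded to each other.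

Gas phase, electronic energies, barriers from the separated molecules; the geometries come from B3LYP-D3(BJ)/def2-SVP. -0.8 kcal/mol: by so much this step's barrier moves from M06-2X/def2-TZVP, 12.4 kcal/mol, to ωB97M-V/def2-TZVP, 11.6 kcal/mol. Eight of ten of the 298 steps of its class computed alike show a move between -2.5 kcal/mol and -1.2 kcal/mol, with a median of -1.8 kcal/mol: this step lies over the upper end of that span. What to allow for on a next step of this class computed alike: 0.7 kcal/mol around the barrier at M06-2X/def2-TZVP with the class's median added, as in eight of ten or more of these steps. Held against this step: the sum, 10.6 kcal/mol, lies 1.0 kcal/mol from the barrier at ωB97M-V/def2-TZVP, 11.6 kcal/mol: outside the allowance.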